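`CC[C@H:1]([CH:9]=[CH2:6])[O:3][C:7](C)=[CH2:8]`

What does swapping the ethyl group on C1 for a methoxycarbonyl group do to this rearrangement through a ring of six atoms?

Start with the structures. The ethyl member is `C=C[C@@H](CC)OC(=C)C` and the methoxycarbonyl member is `C=C[C@H](OC(=C)C)C(=O)OC`; the ethyl step, with labels, is `CC[C@H:1]([CH:9]=[CH2:6])[O:3][C:7](C)=[CH2:8]>>CC/[CH:1]=[CH:9]\[CH2:6][CH2:8][C:7](C)=[O:3]`. The labels are the same in both members. C8-C6 forms and O3-C1 breaks. C7-O3 rises to a double bond, and C1-C9 rises to a double bond. C8-C7 drops to a single bond, and C9-C6 drops to a single bond. The varied group stands directly on C1, an atom of the breaking bond. C8-C6 has no direct link to that group.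

Open questions: what happens to the barrier, what happens at O3-C1, and what happens at C8-C6?

A note for the energies: barriers are counted from the reactant at its lowest located minimum; unless something else is named they are given in electronic energy, in the gas phase, at ωB97M-V/def2-TZVP//B3LYP-D3(BJ)/def2-SVP. In the calculation, going from the ethyl member to the methoxycarbonyl member lowers the barrier in electronic energy above the reactant at its lowest located minimum at ωB97M-V/def2-TZVP//B3LYP-D3(BJ)/def2-SVP in the gas phase by 2.7 kcal/mol, from 34.6 kcal/mol to 31.9 kcal/mol.

Now the two transition states, one bond at a time. The varied group stands on C1. The bond to ask about now is O3-C1. How long is it in each member? O3-C1 at the transition state of the methoxycarbonyl member, 1.89 Å, is shorter than that bond at the transition state of the ethyl member, 1.93 Å. A note for the progress figures: bond orders are Wiberg bond orders in the IAO basis, at B3LYP-D3(BJ)/def2-SVP. How far has this bond come? The share of its change in bond order that O3-C1 has made at the transition state of the ethyl member, 54%, and that at the transition state of the methoxycarbonyl member, 52%, are about the same.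

Then the new bond, C8-C6. What is its length? C8-C6 at the transition state of the ethyl member, 2.36 Å, is shorter than that bond at the transition state of the methoxycarbonyl member, 2.46 Å. And its bond order? Here, C8-C6 has covered 31% of the way to its product bond order at the transition state of the ethyl member, while C8-C6 has covered 26% of the way to its product bond order at the transition state of the methoxycarbonyl member.

Which bond is further along within each member? Computed, at the transition state of the ethyl member, C8-C6 is less advanced than O3-C1, and at the transition state of the methoxycarbonyl member, C8-C6 is less advanced than O3-C1. Where does each saddle point sit on its path? The transition state of the ethyl member is central, and the transition state of the methoxycarbonyl member is early.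

Where does the step end for each member? The reaction energy in electronic energy between the separate, relaxed molecules of the two sides at ωB97M-V/def2-TZVP//B3LYP-D3(BJ)/def2-SVP in the gas phase for the ethyl member, -18.8 kcal/mol, is higher than that for the methoxycarbonyl member, -23.9 kcal/mol.

One more look at the two barriers, with the energies of the geometry's own method: the barrier in electronic energy above the reactant at its lowest located minimum at B3LYP-D3(BJ)/def2-SVP in the gas phase for the ethyl member, 28.6 kcal/mol, is higher than that for the methoxycarbonyl member, 24.3 kcal/mol.

Does the barrier go along with the C8-C6 distance at the transition state?

In this pair the lower barrier in electronic energy above the reactant at its lowest located minimum at ωB97M-V/def2-TZVP//B3LYP-D3(BJ)/def2-SVP in the gas phase goes with the longer C8-C6 distance at the transition state.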